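The bonds to be made and broken stand in the labels of `Clc1ccc([Se@@:6]([CH2:4][CH3:7])=[O:2])cc1>>[CH2:7]=[CH2:4].Clc1ccc([Se:6][OH:2])cc1`. The step drawn here, read from left to right, is a selenoxide syn elimination.

Which bonds change, and between which atoms? One bond forms, H7-O2, and two break, H7-C7 and C4-Se6. H7 passes from C7 to O2. C7-C4 rises to a double bond.

What sits at the reacting atoms in the selenoxide? Se6 is a stereocentre as drawn, with three partners: the oxygen O2, joined by a double bond; the methylene carbon C4; and a benzene ring that bears chlorine para to selenium. C4 is joined to C7, a methyl carbon that holds H7 and two further hydrogens.

What comes out of the step? Two molecules do. One is ethene, built from C4 and C7. The other is a selenenic acid, in which Se6 holds the chlorinated ring and a single bond to O2, and O2 carries the former H7.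

The structures are the gas-phase ones throughout, and a solvent model is laid on them in single-point calculations; barriers are heights above the reactant at its lowest located minimum; the barriers told here are electronic energies, all at B3LYP-D3(BJ)/def2-SVP. This step's barrier is 18.9 kcal/mol in the gas phase and 20.4 kcal/mol in a conductor-like polarizable continuum model of toluene; the shift with the change of medium is +1.5 kcal/mol. Across the 134 steps counted in this class, the shifts centre on a median of +1.1 kcal/mol, with eight of ten inside +0.4 kcal/mol to +1.5 kcal/mol; this step is one of the counted; it lies at the upper edge of that span. Should a further step of the class come up, add 1.1 kcal/mol to its barrier in the gas phase to estimate the one in the conductor-like model of toluene; the margin on that is 0.7 kcal/mol, the span's greatest distance from the median; such a margin leaves the continuum model's own error aside; with 0.7 kcal/mol of margin on 1.1 kcal/mol, eight cases of ten share the sign of the shift, while its size runs from +0.4 kcal/mol to +1.5 kcal/mol. On the present step 18.9 kcal/mol plus 1.1 kcal/mol comes out at 20.0 kcal/mol, beside 20.4 kcal/mol computed in the conductor-like model of toluene; the two lie 0.4 kcal/mol apart, inside the margin; with nothing added the gap would be 1.5 kcal/mol. This step's gas-phase barrier is better taken from ωB97M-V/def2-TZVP, which on the same geometries gives 26.7 kcal/mol.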